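At the reactant end of the path, before any bond has started to change, the reacting atoms are still an open chain, and the step as drawn is `C[C:6](/[CH:8]=[N:5]/c1ccc(-c2ccco2)cc1)=[N+:7]=[N-:1]>>C[c:6]1[cH:8][n:5](-c2ccc(-c3ccco3)cc2)[n:1][n:7]1`. As drawn, from left to right, this step is a ring closure of an alpha-diazoimine to a 1,2,3-triazole.

Notes on the left side, atom by atom. The chain runs N1, N7, C6, C8, N5. N1 is the terminal nitrogen of the diazo group and carries the formal negative charge. N7 is the inner nitrogen, carries the formal positive charge and is bonded to C6. C6 is the diazo carbon; it bears a methyl group and is joined to C8 by a single bond. C8 is the imine carbon, with one hydrogen on it and a double bond to N5. N5 is the imine nitrogen and bears the aryl group: a benzene ring with a furan ring at its para position, attached through the furan carbon next to the oxygen.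

Now the bonds. The two ends of the chain are N1 and N5, and N5-N1 forms. That is the one new bond in the drawing, and nothing comes apart: one bond forms, none breaks. The product has a five-membered ring. Going round it: C6, C8, N5, N1, N7.

The rest is bond order. Write the product with localised bonds: N5-C8 and C6-N7 each drop to a single bond, and C8-C6 rises to a double bond. N7-N1 is drawn double on the left and double in that form on the right, so the drawings alone say nothing about it. The formal charges on N1 and N7 are gone on the right, and N5 ends up with three single bonds, to C8, to N1 and to the benzene ring.

Substituents stay where they were: the methyl group on C6, the hydrogen on C8, the aryl group on N5. At the two ends of the new bond, then, N5 bears the aryl group and N1 bears nothing at all, and N7 has no substituent either. The furan and benzene rings are bystanders as drawn, with no bond of either changing.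

Counted from the minimum at the reactant end of the path, the energies are electronic, at B3LYP-D3(BJ)/def2-SVP in the gas phase; how far a bond has come is measured by the share made of its change in Wiberg bond order from end to end of the path. The barrier comes to 6.6 kcal/mol, the reaction energy to -20.9 kcal/mol. The saddle point in numbers: N5-N1 2.30 Å (bond order 0.29). At the saddle point the forming bond has come 19% of its way; its class, 54 steps computed alike, has a median of 20%, with eight of ten from 16% to 23%: this step lies inside that span. Up to a reaction energy of -22.4 kcal/mol, their median, these steps make up the more downhill half, with saddle points at a median of 19%; the other half at 21%: in this class the bonds have come less far at the saddle points of the more downhill steps; this step is of the less downhill half. Beside two other classes computed alike, from the most downhill on, each with its median reaction energy and the median of how far the bonds have come at its saddle points: 165 steps of the kind a Curtius rearrangement: -47.7 kcal/mol, 35%; this step's own class, 54 steps: -22.4 kcal/mol, 20%; 284 steps of the kind a four-electron ring opening of a 1-azetine: -6.2 kcal/mol, 46%. In this step's class the bonds have come within 4 points of the class's median in eight of ten or more of the steps: so much to allow for on a next step of the class; less far the more downhill that next step is. At the more reliable ωB97M-V/def2-TZVP the median reaction energy for the Curtius rearrangement would be about -56 kcal/mol in place of -47.7 kcal/mol.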